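Start with what is drawn in `[H]/N=[CH:5]\[CH:6](N)[N:8](C)[C:7](=O)O`. C6 is a carbon with four different neighbours: a hydrogen, a free amino group, the imine carbon C5 and the nitrogen N8. N8 in turn carries a methyl group and the carboxyl carbon C7, which bears a carbonyl oxygen and a hydroxyl group. C5 is the carbon of an imine whose nitrogen holds only a hydrogen.

The products are `C/[N:8]=[CH:6]/N` and `[H]/N=[CH:5]\[C:7](=O)O`. Reading one side against the other, the carboxyl group changes its partner. C6-C5 breaks and N8-C7 breaks, while C7-C5 forms, so the acid group ends up on the imine carbon. What remains of the middle of the molecule is an amidine fragment, in which C6-N8 rises to a double bond. The four atoms C5, C6, N8 and C7 are all that take part, and at the saddle point they form a ring of four atoms.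

The saddle point and the minima on both sides of it were optimised at B3LYP-D3(BJ)/def2-SVP, and the other levels are single points on those structures. A chemist who meets one barrier for such a swap has these questions. How high is it? What does the dispersion term do to it? What does going to ωB97M-V/def2-TZVP do to it?

The convention comes ahead of any energy: barriers are counted from the minimum at the reactant end of the path; unless something else is named they are given in electronic energy, in the gas phase, at B3LYP-D3(BJ)/def2-SVP.

The dispersion term is the place to begin, and here at B3LYP-D3(BJ)/def2-SVP, in electronic energy, the D3(BJ) dispersion term moves the barrier, counted from the minimum at the reactant end of the path, by 0.5 kcal/mol, which counts as about the same.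

Next comes the change of level, where in electronic energy in the gas phase, the change from B3LYP-D3(BJ)/def2-SVP to ωB97M-V/def2-TZVP//B3LYP-D3(BJ)/def2-SVP raises the barrier, counted from the minimum at the reactant end of the path, by 4.1 kcal/mol.

Now the barriers themselves, in the same order of levels. For the geometry's own level the calculation finds a barrier of 77.7 kcal/mol in electronic energy above the minimum at the reactant end of the path at B3LYP-D3(BJ)/def2-SVP in the gas phase. With the dispersion term left out, the four-atom swap has a barrier of 78.2 kcal/mol in electronic energy above the minimum at the reactant end of the path at B3LYP/def2-SVP//B3LYP-D3(BJ)/def2-SVP in the gas phase. The third single point yields a barrier of 81.7 kcal/mol in electronic energy above the minimum at the reactant end of the path at ωB97M-V/def2-TZVP//B3LYP-D3(BJ)/def2-SVP in the gas phase.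

The reaction energies remain, again level by level. The two fragments lie at a reaction energy of 9.5 kcal/mol in electronic energy between the minima at the two ends of the path at B3LYP-D3(BJ)/def2-SVP in the gas phase. The second entry is a reaction energy of 8.0 kcal/mol in electronic energy between the minima at the two ends of the path at B3LYP/def2-SVP//B3LYP-D3(BJ)/def2-SVP in the gas phase. The series closes with a reaction energy of 12.5 kcal/mol in electronic energy between the minima at the two ends of the path at ωB97M-V/def2-TZVP//B3LYP-D3(BJ)/def2-SVP in the gas phase.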